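Look at what each reacting atom carries. In `C[C:5](C)=[S+:2][O-:7]`, C5 holds two methyl groups and a double bond to S2, and S2 holds O7, with a formal plus charge on sulfur and a formal minus charge on oxygen. In `c1cncc(C[C:9]#[CH:4])c1`, the triple bond runs between C9 and C4. C4 carries one hydrogen, and C9 carries a methylene group tied to the pyridine ring.

The unit C5, S2, O7 has two ends, C5 and O7, and the alkyne has two carbons to offer them. Each end takes one alkyne carbon, and a new five-membered ring closes through S2. That leaves two ways to pair the atoms, and anyone planning this reaction has to ask what barrier each pairing has.

One way goes by the name substituted carbon at oxygen: `C[C:5](C)=[S+:2][O-:7].c1cncc(C[C:9]#[CH:4])c1>>C[C:5]1(C)[S:2][O:7][C:9](Cc2cccnc2)=[CH:4]1`. In this pairing C5-C4 forms and O7-C9 forms, which gives `CC1(C)C=C(Cc2cccnc2)OS1`. The other way goes by the name substituted carbon at carbon: `C[C:5](C)=[S+:2][O-:7].c1cncc(C[C:9]#[CH:4])c1>>C[C:5]1(C)[S:2][O:7][CH:4]=[C:9]1Cc1cccnc1`. Here C5-C9 forms and O7-C4 forms, which gives `C[C:5]1(C)[S:2][O:7][CH:4]=[C:9]1Cc1cccnc1`. On both paths C5-S2 drops to a single bond, and each product ring has a double bond between C4 and C9. The carbon with the pyridylmethyl group, C9, is bonded to O7 in one product and to C5 in the other.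

From the structures alone, the forecaster expected that the substituted carbon at oxygen path would have the lower barrier. The forecaster reasoned that joining C5 to C9 would force two substituted carbons against each other in the forming ring. It reasoned that the pyridylmethyl group would sit easily next to the small oxygen on the other path. The forecaster argued that C5 should be the nucleophilic end of the three-atom unit. It reasoned that the empty orbital of the alkyne should have its larger lobe on C4, and that pairing C5 with C4 should give the better overlap. The forecaster judged that both lines of thought would point the same way. The forecaster reasoned that the gap between the barriers would stay moderate because the pyridylmethyl group would polarize the triple bond only mildly.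

Energies are given in electronic energy at ωB97M-V/def2-TZVP//B3LYP-D3(BJ)/def2-SVP in the gas phase, unless something else is named, and a barrier is counted from the separated molecules. On the order of the two paths, the blind forecast that the substituted carbon at oxygen path would have the lower barrier holds: the barrier in electronic energy above the separated molecules at ωB97M-V/def2-TZVP//B3LYP-D3(BJ)/def2-SVP in the gas phase on the substituted carbon at carbon path, 24.4 kcal/mol, is higher than that on the substituted carbon at oxygen path, 22.7 kcal/mol. The blind forecast of 2.5 kcal/mol for the gap by which the substituted carbon at oxygen path would lie below the other, both barriers taken in electronic energy above the separated molecules at ωB97M-V/def2-TZVP//B3LYP-D3(BJ)/def2-SVP in the gas phase, came out 0.8 kcal/mol too large, which counts as a hit.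

Now to the transition states, where the reacting atoms form a ring of five atoms on each path. One saddle point has 2.17 Å for C5-C4 and 2.23 Å for O7-C9 at the transition state of the substituted carbon at oxygen path. The other has 2.31 Å for C5-C9 and 2.05 Å for O7-C4 at the transition state of the substituted carbon at carbon path. Between the two routes, the substituted carbon at oxygen path is favoured over the substituted carbon at carbon path, of the paths computed, and the barrier in electronic energy above the separated molecules at ωB97M-V/def2-TZVP//B3LYP-D3(BJ)/def2-SVP in the gas phase of the substituted carbon at oxygen path lies 1.7 kcal/mol below that of the substituted carbon at carbon path.

What sets the two saddle points apart? How far along is each one? The bond orders are of Wiberg's kind, in the IAO basis, at B3LYP-D3(BJ)/def2-SVP. The mean share of their change in bond order that the two forming bonds have made at the transition state of the substituted carbon at carbon path, 32%, and that at the transition state of the substituted carbon at oxygen path, 30%, are about the same. The transition state is early in both paths.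

How evenly do the forming bonds move on each path? The synchronicity at the transition state of the substituted carbon at carbon path, 0.99, is larger than that at the transition state of the substituted carbon at oxygen path, 0.81. At the transition state of the substituted carbon at carbon path, C5-C9 and O7-C4 are about equally far along.

Beyond the saddle points lie the two products, and the reaction energy in electronic energy between the separate, relaxed molecules of the two sides at ωB97M-V/def2-TZVP//B3LYP-D3(BJ)/def2-SVP in the gas phase on the substituted carbon at oxygen path, -49.9 kcal/mol, is lower than that on the substituted carbon at carbon path, -47.4 kcal/mol. A second look comes from the method behind the geometries: the barrier in electronic energy above the separated molecules at B3LYP-D3(BJ)/def2-SVP in the gas phase on the substituted carbon at carbon path, 13.9 kcal/mol, and that on the substituted carbon at oxygen path, 13.2 kcal/mol, are about the same.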